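Here is the step on the board: `Fc1cccc([C:6]#[N+:7][O-:5])c1.CS[C:4]#[C:9]C>>CS[c:4]1[c:6](-c2cccc(F)c2)[n:7][o:5][c:9]1C`. Let us take the left side slowly and read what sits on each reacting atom. C6 carries the fluorophenyl ring, with its fluorine in the meta position, and C6 is triply bonded to N7. N7 carries a formal positive charge and is joined to O5, which carries a formal negative charge. In the other partner, `C[C:9]#[C:4]SC`, C4 and C9 are the two ends of a triple bond: C4 carries a sulfur with its methyl group, and C9 carries a methyl group. Neither alkyne carbon has a hydrogen. As drawn, from left to right, this step is a 1,3-dipolar cycloaddition of a nitrile oxide to an alkyne.

Now the right side. We see C6 bonded to C4, the carbon with the sulfur, and O5 bonded to C9, the carbon with the methyl group. So C6-C4 and O5-C9 are the two new bonds. The drawn product has a five-membered ring of C4, C6, N7, O5 and C9, and the fluorophenyl ring, the sulfur and the methyl group all stay on the atoms that carried them. C6-N7 and C4-C9 are drawn triple on the left and stand in that ring on the right, next to N7-O5, and the formal charges on N7 and O5 are gone.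

We want to walk this path with numbers in hand, and two conventions come along. Energies are given in electronic energy at B3LYP-D3(BJ)/def2-SVP in the gas phase and a barrier is counted from the complex of the two partners, unless something else is named. By bond order is meant the Wiberg bond order in the IAO basis, by charge the IAO charge.

We keep our eyes on C6 with C4 and on O5 with C9: 3% of the way along the stretch of the path in which the bonds change, the electronic energy at B3LYP-D3(BJ)/def2-SVP in the gas phase lies 12.7 kcal/mol above the complex of the two partners; C6-C4 measures 2.55 Å (bond order 0.07), O5-C9 measures 2.49 Å (0.07).

Where does the transition state lie? The transition state comes at 24% of the stretch of the path in which the bonds change. How far have the bond changes come there? Judged by how far the bond changes have come at the transition state, 19% on average (under 40% early, over 60% late), the transition state is early; the per cent of the stretch says where it lies on the way, which is another measure. How high is the climb to it? The calculation finds a barrier of 16.7 kcal/mol at B3LYP-D3(BJ)/def2-SVP in the gas phase, in electronic energy, above the complex of the two partners. Beside it stands a barrier of 18.7 kcal/mol at ωB97M-V/def2-TZVP//B3LYP-D3(BJ)/def2-SVP in the gas phase, in electronic energy, above the complex of the two partners. The path runs in one stage.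

Next we stay with C6 and C4, and with O5 and C9, at a point beyond the saddle. 51% of the way along the stretch of the path in which the bonds change, the electronic energy at B3LYP-D3(BJ)/def2-SVP in the gas phase lies 5.2 kcal/mol above the complex of the two partners; C6-C4 measures 1.95 Å (bond order 0.65), O5-C9 measures 2.01 Å (0.50).

The point at 51% of that stretch is not the path's end: its energy stands 80.6 kcal/mol above the minimum at the product end of the path. The step has a reaction energy of -75.4 kcal/mol at B3LYP-D3(BJ)/def2-SVP in the gas phase, in electronic energy, between the minima at the two ends of the path.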